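`C[Si](C)(C)C[SiH2:8][C:6](C)=[O:5]`

The bond to make is Si8-O5 and the bond to break is Si8-C6, in the reaction `C[Si](C)(C)C[SiH2:8][C:6](C)=[O:5]>>C[Si](C)(C)C[SiH2:8][O:5][C:6]C`. As drawn, from left to right, this step is a 1,2-shift of silicon from carbon to oxygen in an acylsilane.

The reactant is a single neutral molecule, and the product is a single neutral molecule of the same atoms. The reactant has no ring, and its backbone holds two silicon atoms joined by a methylene group. At one end stands a trimethylsilyl group, a silicon atom with three methyl groups on it, and none of its bonds changes. At the other end stands Si8, which carries two hydrogens, the methylene group and the carbonyl carbon C6. As drawn, C6 has three neighbours: Si8, a methyl group and O5, to which it is double-bonded. O5 has C6 as its one neighbour and carries no formal charge.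

The three reacting atoms are therefore Si8, C6 and O5. Si8 is bonded to C6, C6 is bonded to O5, and Si8 and O5 start with no bond between them. No hydrogen moves, and no second molecule takes part. The methyl group stays on C6, while the two hydrogens and the methylene group stay on Si8.

C6-O5 drops to a single bond in the same step. In the product, O5 bears Si8 and C6, each by a single bond. Si8 has oxygen in the place where it had carbon. C6 bears the methyl group and O5, with two bonds as drawn and no hydrogen.

Gas phase, electronic energies, barriers from the reactant at its lowest located minimum; the geometries come from B3LYP-D3(BJ)/def2-SVP. This step's barrier is 28.8 kcal/mol at M06-2X/def2-TZVP and 28.8 kcal/mol at ωB97M-V/def2-TZVP: it moves by 0.0 kcal/mol. Over 41 steps of the class, computed alike, that change has a median of -0.2 kcal/mol; its middle eight tenths run from -0.5 kcal/mol to 0.0 kcal/mol: this step lies at the upper edge of that span. Between M06-2X/def2-TZVP and ωB97M-V/def2-TZVP the class's median move is small, -0.2 kcal/mol: on a next step of this class computed alike it is the allowance that counts: 0.3 kcal/mol around the barrier at M06-2X/def2-TZVP with the median added, as in eight of ten or more of these steps. This step's own sum, 28.6 kcal/mol, misses its barrier at ωB97M-V/def2-TZVP by 0.2 kcal/mol: within the allowance; with nothing added the two barriers lie 0.0 kcal/mol apart; this step is one of the 41 steps counted.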